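Which bonds have to be made and broken, and between which labelled atoms, to pass from one side to the other of `CC(C)[C@@H:7](C1CCC1)[C:3](=O)[N:6]=[N+:2]=[N-:9]>>CC(C)[C@@H:7](C1CCC1)[N:6]=[C:3]=O.[N:2]#[N:9]`? As drawn, from left to right, this step is a Curtius rearrangement.

One bond forms, C7-N6, and two break, C7-C3 and N6-N2. C3-N6 and N2-N9 stay in place and change their order.

What stands at the reacting atoms in the reactant `CC(C)[C@H:7]([C:3](=O)[N:6]=[N+:2]=[N-:9])C1CCC1`? C3 is a carbonyl carbon: it bears the oxygen, C7 and the azide chain. That chain runs from N6 through N2 to N9. A single bond joins N6 to C3, and double bonds are drawn for N6-N2 and N2-N9. The formal positive charge stands on N2 and the formal negative charge on N9.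

What does C7 carry? It is a stereocentre with four different substituents: a hydrogen, an isopropyl group, a cyclobutyl group and C3. The cyclobutyl group is a ring of four carbons. None of the bonds in the ring or in the isopropyl group stands among those that change.

What is new on the product side? The isocyanate `CC(C)[C@H:7]([N:6]=[C:3]=O)C1CCC1` has N6 on C7, in the place of C3. C3-N6 rises to a double bond, and C3 now bears two double bonds, one to N6 and one to its oxygen. N2-N9 rises to a triple bond, and this pair of atoms leaves as the neutral molecule `N#N`. As drawn, the arrangement at C7 is the same on both sides, with N6 standing where C3 stood.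

Gas phase, electronic energies, barriers from the reactant at its lowest located minimum; the geometries come from B3LYP-D3(BJ)/def2-SVP. From B3LYP-D3(BJ)/def2-SVP to B3LYP-D3(BJ)/def2-TZVP this step's barrier goes from 33.7 kcal/mol to 28.1 kcal/mol: by -5.6 kcal/mol. Among the 211 steps of its class computed alike the median move is -5.7 kcal/mol; between -6.8 kcal/mol and -5.2 kcal/mol lie eight of ten: this step lies inside that span. A next step of this class computed alike: its barrier at B3LYP-D3(BJ)/def2-SVP plus the class's median, give or take 1.1 kcal/mol, is what to expect at B3LYP-D3(BJ)/def2-TZVP: it held in eight of ten or more of these steps. On this step itself 33.7 kcal/mol with the median added gives 28.0 kcal/mol, 0.1 kcal/mol from the 28.1 kcal/mol at B3LYP-D3(BJ)/def2-TZVP: within that allowance; without the median added the miss is 5.6 kcal/mol; this step is itself among the 211 steps counted.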